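In `Fc1ccc([C:5]#[N+:4][CH2-:9])cc1.C[C:1](C(F)F)=[O:6]>>C[C@:1]1(C(F)F)[C:5](c2ccc(F)cc2)=[N:4][CH2:9][O:6]1`, the bonds to be made are C5-C1 and C9-O6, and no drawn bond has to be broken outright. The step drawn here, read from left to right, is a 1,3-dipolar cycloaddition of a nitrile ylide to a carbonyl group. Three atoms of the ylide take part: C5, N4 and C9. C5 carries a para-fluorophenyl ring and is joined to N4 by a triple bond. N4 bears the formal positive charge, and C9, a methylene carbon bonded to N4, bears the formal negative charge. The other reactant is a ketone: C1 is its carbonyl carbon, double-bonded to O6, and carries a methyl group and a difluoromethyl group. The new bond C5-C1 links the aryl-bearing end of the ylide to the carbonyl carbon, and the new bond C9-O6 links the methylene end to the carbonyl oxygen. C1-O6 drops to a single bond. C5 and N4, triple-bonded on the left side, are joined by a double bond on the right. The product is one neutral molecule with no formal charges, and it contains a five-membered ring of three carbons, one nitrogen and one oxygen. C1 now bears four different substituents: the methyl group, the difluoromethyl group, O6 and C5. It is a stereocentre, drawn with one defined configuration, whereas neither reactant as drawn has a stereocentre. Both levels are run on one set of geometries, from B3LYP-D3(BJ)/def2-SVP; electronic energies in the gas phase are used throughout; reaction energies are differences between the separate, relaxed molecules of the two sides. From B3LYP-D3(BJ)/def2-SVP to ωB97M-V/def2-TZVP this step's reaction energy goes from -58.5 kcal/mol to -62.4 kcal/mol: the reaction energy shifts by -3.9 kcal/mol. Within the class, over 51 counted steps, the median shift is -6.0 kcal/mol and eight of ten fall between -6.5 kcal/mol and -5.2 kcal/mol; this step, one of those counted, lies over that span. For a further step in this class, its reaction energy at B3LYP-D3(BJ)/def2-SVP less 6.0 kcal/mol stands for the one at ωB97M-V/def2-TZVP, give or take 0.8 kcal/mol, as far as that span reaches from the median; such a margin covers the move from one level to the other and says nothing of the error left at the second. On this step: -58.5 kcal/mol less 6.0 kcal/mol gives -64.5 kcal/mol, against -62.4 kcal/mol at ωB97M-V/def2-TZVP, 2.1 kcal/mol away, outside the margin.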